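Start with the bonds, as they stand in the drawing: `C[C:6]1(C)[CH:9]=[C:5](c2ccc(C#N)cc2)[CH:3]=[CH:1][S:7]1>>C[C:6](C)=[CH:9]/[C:5](c1ccc(C#N)cc1)=[CH:3]\[CH:1]=[S:7]`. S7-C6 breaks. C6 carries the two methyl groups, and C5 carries the cyanophenyl group. Around the ring, the double bonds have to shift. S7-C1 rises to a double bond, C6-C9 rises to a double bond, and C5-C3 rises to a double bond. C9-C5 drops to a single bond, and C3-C1 drops to a single bond.

The step drawn here, read from left to right, is a six-electron ring opening of a 2H-thiopyran, in which the bond from sulfur to the saturated ring carbon breaks, to an open-chain thiocarbonyl compound with a cis middle double bond.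

Before I plan around this step, I want one figure for it. What does its barrier come to? How far does that figure move when the kind of energy, the method or the surrounding medium changes? Which of the figures belongs in my notes?

The level is ωB97M-V/def2-TZVP//B3LYP-D3(BJ)/def2-SVP in the gas phase and the energies are given in electronic energy, unless something else is named; a barrier is counted from the reactant at its lowest located minimum. For the bare saddle point, the calculation gives a 30.3 kcal/mol barrier in electronic energy above the reactant at its lowest located minimum at ωB97M-V/def2-TZVP//B3LYP-D3(BJ)/def2-SVP in the gas phase.

Now the corrections, one at a time. The first of them brings a 28.9 kcal/mol barrier in electronic energy with zero-point energy above the reactant at its lowest located minimum at ωB97M-V/def2-TZVP//B3LYP-D3(BJ)/def2-SVP in the gas phase. Next in line is a 29.0 kcal/mol barrier in enthalpy above the reactant at its lowest located minimum at ωB97M-V/def2-TZVP//B3LYP-D3(BJ)/def2-SVP in the gas phase. The quantity that enters the rate of a step is the difference between the saddle point and the reactant once the motions of the molecules at a given temperature are counted in. The calculation sets this at a 28.7 kcal/mol barrier in free energy (harmonic, 1 atm) above the reactant at its lowest located minimum at ωB97M-V/def2-TZVP//B3LYP-D3(BJ)/def2-SVP in the gas phase. Moving the standard state brings a 28.7 kcal/mol barrier in free energy (harmonic, 1 M) above the reactant at its lowest located minimum at ωB97M-V/def2-TZVP//B3LYP-D3(BJ)/def2-SVP in the gas phase. The low vibrational modes can also be handled another way, which gives a 28.7 kcal/mol barrier in free energy (low modes after Grimme, 1 atm) above the reactant at its lowest located minimum at ωB97M-V/def2-TZVP//B3LYP-D3(BJ)/def2-SVP in the gas phase. Both choices at once give a 28.7 kcal/mol barrier in free energy (low modes after Grimme, 1 M) above the reactant at its lowest located minimum at ωB97M-V/def2-TZVP//B3LYP-D3(BJ)/def2-SVP in the gas phase.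

Now I keep the geometries and swap the method used for the energy. Side by side, the barrier in electronic energy above the reactant at its lowest located minimum in the gas phase, always with the saddle point and the minima on both sides as optimised at B3LYP-D3(BJ)/def2-SVP, comes to 21.7 kcal/mol at B3LYP-D3(BJ)/def2-SVP, 28.0 kcal/mol at M06-2X/6-31G(d), 28.9 kcal/mol at M06-2X/def2-TZVP, 28.9 kcal/mol at ωB97X-D/def2-TZVP and 30.3 kcal/mol at ωB97M-V/def2-TZVP. Each of the other methods can then be set against the method that made the geometries. Going from B3LYP-D3(BJ)/def2-SVP to M06-2X/6-31G(d)//B3LYP-D3(BJ)/def2-SVP, in electronic energy in the gas phase, raises the barrier, counted from the reactant at its lowest located minimum, by 6.3 kcal/mol. For the same functional in the other basis set, going from B3LYP-D3(BJ)/def2-SVP to M06-2X/def2-TZVP//B3LYP-D3(BJ)/def2-SVP, in electronic energy in the gas phase, raises the barrier, counted from the reactant at its lowest located minimum, by 7.2 kcal/mol. For the remaining comparison, going from B3LYP-D3(BJ)/def2-SVP to ωB97X-D/def2-TZVP//B3LYP-D3(BJ)/def2-SVP, in electronic energy in the gas phase, raises the barrier, counted from the reactant at its lowest located minimum, by 7.2 kcal/mol.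

Last comes the surrounding medium, tried with two solvents and two continuum models for each. Going from the gas phase to a conductor-like polarizable continuum model of acetonitrile at B3LYP-D3(BJ)/def2-SVP, in electronic energy, moves the barrier, counted from the reactant at its lowest located minimum, by 0.4 kcal/mol, which counts as about the same. With the other model, going from the gas phase to the SMD (solvation model based on density) continuum model of acetonitrile at B3LYP-D3(BJ)/def2-SVP, in electronic energy, moves the barrier, counted from the reactant at its lowest located minimum, by 0.3 kcal/mol, which counts as about the same. For the second solvent, going from the gas phase to a conductor-like polarizable continuum model of toluene at B3LYP-D3(BJ)/def2-SVP, in electronic energy, moves the barrier, counted from the reactant at its lowest located minimum, by 0.1 kcal/mol, which counts as about the same. With its other model, going from the gas phase to the SMD (solvation model based on density) continuum model of toluene at B3LYP-D3(BJ)/def2-SVP, in electronic energy, moves the barrier, counted from the reactant at its lowest located minimum, by 0.3 kcal/mol, which counts as about the same.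

Where does the step lead? The step has a 17.3 kcal/mol reaction energy in electronic energy between the minima at the two ends of the path at B3LYP-D3(BJ)/def2-SVP in the gas phase. It ends with a 23.5 kcal/mol reaction energy in electronic energy between the minima at the two ends of the path at ωB97M-V/def2-TZVP//B3LYP-D3(BJ)/def2-SVP in the gas phase.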